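`[Rh+:4]<-1<-2<-3<-4(<-[c]5(C)[c]1(C)[c]2([c-]3(C)[c]54C)C)([N:6](OC)C(c1sc(/C=C/C(=O)c2cc(ccc2OC)OC)c[cH:5]1)=O)[O:3]C(=[O:1])C`

Begin with what stays the same on both sides: N6 stays bonded to Rh4 and keeps its methoxy group and its amide carbonyl, and the sulfur ring carries the same unsaturated ketone chain, which ends in a benzene ring with two methoxy groups. Now look at the step itself: `[Rh+:4]<-1<-2<-3<-4(<-[c]5(C)[c]1(C)[c]2([c-]3(C)[c]54C)C)([N:6](OC)C(c1sc(/C=C/C(=O)c2cc(ccc2OC)OC)c[cH:5]1)=O)[O:3]C(=[O:1])C>>[Rh+:4]1<-2<-3<-4<-5([c:5]6cc(sc6C([N:6]1OC)=O)/C=C/C(=O)c1c(ccc(c1)OC)OC)(<-[c]1(C)[c]5(C)[c]2([c]3([c-]14C)C)C)<-[O:3]=C(C)[OH:1]`. What happens here is a carbon-hydrogen cleavage at rhodium in which a bound carboxylate takes the hydrogen. What sits on the metal? In the starting complex Rh4 carries pentamethylcyclopentadienyl and acetate. The neural network potential OrbMol v2 provided coordinates and energies. Which atoms move? As drawn, Rh4-C5 and H5-O1 form, and C5-H5 breaks. You find H5 on C5, a carbon of the sulfur ring next to the one bearing the amide, and you find O1 as the acetate oxygen standing away from the metal, with O3 as its partner on Rh4. Does the drawing tell you how far C5 sits from the metal? At the start C5 touches Rh4, a contact that is not drawn. Is the complex charged? The charges drawn on the metal and on its ring cancel, and the complex is neutral.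

Now walk the three points, and follow the hydrogen first. How far has it travelled? C5-H5 is 1.08 Å in the reactant form and 1.34 Å at the saddle. At the saddle point H5-O1 is 1.30 Å, in the product form 0.99 Å. Does it move along a line? The angle C5-H5-O1 is 168° at the saddle. And the carbon on its way to the metal? At the saddle point Rh4-C5 comes to 2.20 Å; it is 2.44 Å in the reactant form and 2.04 Å in the product form. What does the acetate oxygen on the metal do meanwhile? Rh4-O3 measures 2.12 Å at the saddle point, against 2.09 Å in the reactant form and 2.19 Å in the product form. How do the groups sit around Rh4? The angle N6-Rh4-C5 is 77° in the transition state and 78° in the product form, and at the saddle point the angle O3-Rh4-C5 comes to 100°.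

Now turn to the energies. OrbMol v2 approximates ωB97M-V/def2-TZVPD, and a small network taught at that level on like steps corrected its electronic energies. Zero-point energy is missing from the electronic energies, while a hydrogen moves in this step. Barriers count from the starting minimum, in gas-phase electronic energy. What does the climb cost you? The step asks a 14.2 kcal/mol barrier. A single starting conformer stands behind the barrier. The start is the form with one arm of the carboxylate free, and the cost of reaching it from the chelate is left out. Counted from the start, the final form is 2.0 kcal/mol higher, which leaves 12.2 kcal/mol for the reverse step.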